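`C#[C:2][C:11](=O)O.C=[C:12]=[C:6](C)C>>C#[C:2][C:6](C)(C)[C:12](=C)[C:11](=O)O` is the first reaction of this case, and `O[CH:8]=[CH2:4].C=[C:7]1N[CH:10]1[CH3:3]>>C=[C:7](N[CH:10]=[CH2:3])[CH:8](O)[CH3:4]` is the second reaction. Which of the two carries the higher barrier, the insertion of an allene into the carbon-carbon bond of an alkyne acid or the opening of a three-membered nitrogen ring by vinyl alcohol, and does the gap between them stay the same from electronic energy to free energy?

The first reaction starts from two small open molecules. One is an alkyne with a hydrogen at its terminal carbon and a carboxylic acid group at the other end: C2 is the inner alkyne carbon, C11 is the carbon of the acid group, and these two atoms are joined directly. The other is an allene of five carbons, read along the chain as a methylene end, the middle carbon C12, and then C6, which bears two methyl groups. Reading across the arrow, C11-C2 breaks, and the acid group leaves the alkyne. C6-C2 forms and places the alkyne fragment on the carbon with the two methyl groups. C12-C11 forms and places the acid group on the middle carbon of the allene. The double bond C6-C12 drops to a single bond. In words, one double bond of the allene has entered the bond that held the acid group on the alkyne. The reacting atoms C2, C11, C12 and C6 form a ring of four atoms at the transition state. Three features stay as drawn: the triple bond, the carbonyl of the acid and the double bond from C12 to its methylene end. Every bond to hydrogen stays too, on the alkyne end, on the acid, on the methylene end and on the two methyl groups. What stands at the end and was absent at the start is a carbon, C6, bonded to four carbons: two methyl carbons, C2 and C12. Also new is an alkene whose inner carbon bears the acid group, in place of the two cumulated double bonds of the allene.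

The second reaction also starts from two small molecules. Vinyl alcohol is an enol: C8 carries a hydroxyl group and one hydrogen, and it is double-bonded to the methylene carbon C4. Its partner is a three-membered ring of C7, a nitrogen bearing one hydrogen, and C10. C7 carries a methylene group outside the ring, and C10 carries one hydrogen and a methyl group, whose carbon is C3. H3 is one of the three hydrogens of that methyl group. Reading across the arrow again, C7-C10 breaks, and the ring opens at that bond. C3-H3 also breaks. C8-C7 forms, joining the enol carbon that bears the hydroxyl group to the ring carbon that bears the methylene group. C4-H3 forms, and H3 has then moved from the methyl carbon of the ring partner to the methylene carbon of the enol. C10-C3 rises to a double bond, and C8-C4 drops to a single bond. The reacting atoms H3, C4, C8, C7, C10 and C3 form a ring of six atoms at the transition state. The nitrogen stays bonded to C7 and to C10 and keeps its own hydrogen, and the product as drawn has no ring. At the end, C10 and C3 make a vinyl group on that nitrogen. C7 keeps its methylene double bond and carries C8. C8 has become an alcohol carbon with a hydroxyl group, one hydrogen and a methyl group, whose carbon is C4.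

The two drawings run alike in their bookkeeping. In each, two bonds form, a carbon-carbon double bond of one partner drops to a single bond, and one product stands at the end. One bond breaks in the first reaction and two break in the second. The bond that breaks in the first reaction joins two carbons of a chain, and the two that break in the second reaction are a ring bond and a bond to hydrogen. The first reaction carries an alkyne and an acid group; the second carries a nitrogen, a hydroxyl group and a ring. Read off the two drawings, in the second reaction a hydrogen is among the atoms whose bonds form or break, in the first reaction none is; both start from two molecules and end as one; the two are paired because their electronic barriers lie within 5.0 kcal/mol, their heavy atoms within three, they share no molecule and are not of one class.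

The level is ωB97M-V/def2-TZVP on geometries from B3LYP-D3(BJ)/def2-SVP in the gas phase throughout; each barrier is counted from the separated molecules. Zero-point and thermal terms come from a frequency calculation at B3LYP-D3(BJ)/def2-SVP, at 298.15 K. From electronic energy to free energy, the first reaction's barrier in kcal/mol reads 60.2 (electronic energy), 59.7 (zero-point energy added), 59.3 (enthalpy), 72.2 (free energy, harmonic, 1 atm), 70.6 (free energy, low modes after Grimme, 1 M). The barrier of the second reaction, kind by kind, in kcal/mol: 64.3 (electronic energy), 62.6 (with zero-point energy), 61.7 (enthalpy), 75.0 (free energy, harmonic, 1 atm), 73.4 (free energy, low modes after Grimme, 1 M).

Each product in the drawings is a single open-chain molecule. At 298.15 K a move of the standard state from 1 atm to 1 M takes 1.9 kcal/mol (RT ln 24.46) off both free-energy barriers: two molecules become one saddle point in each reaction. What is left of the last step once the standard state is set aside, +0.3 in the first reaction and +0.3 kcal/mol in the second, is the low modes' treatment after Grimme.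

The second reaction's barrier is the higher in both: by 4.1 kcal/mol in electronic energy and by 2.8 kcal/mol in free energy (low modes after Grimme, 1 M), a gap narrower by 1.3 kcal/mol. Zero-point energy changes the first reaction's barrier less the second's by +1.2, the step to enthalpy by +0.5, the step to free energy by -0.4 and the last step by 0.0 kcal/mol: +1.3 kcal/mol in all, from -4.1 kcal/mol in electronic energy to -2.8 kcal/mol in free energy (low modes after Grimme, 1 M); a plus raises the first reaction's barrier against the second's. Of the four steps zero-point energy moves the gap most; in 57 of every 100 pairs of this kind (a hydrogen at the changing bonds in one reaction alone; both from two molecules to one) drawn as this one is, computed alike, in which one step leads at all, the same step leads. Adding zero-point energy moves the second reaction's barrier by -1.7 and the first reaction's by -0.5 kcal/mol: the second reaction's step is the lower by 1.2 kcal/mol.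

C3-H3, which breaks in the second reaction, sits on the methyl group attached to C10 of the three-membered ring. By the calculation's count, the first reaction has ten modes above 2,500 cm-1 in the two separate molecules and ten at the saddle point; the second has eleven and ten; in both the first count equals the number of bonds to hydrogen atoms; the second reaction has one such mode fewer at its saddle point and one bond to hydrogen that breaks, C3-H3; the first reaction has none fewer and none that breaks. Counting each bond to hydrogen apart from everything else, the modes above 2,500 cm-1 move the first reaction's barrier by +0.3 and the second's by -4.7 kcal/mol: the second reaction's part is the lower by 5.0 kcal/mol; all other modes together move the first's by -0.8 and the second's by +3.0 kcal/mol. H3 travels from C3 to C4 in the second reaction, and in this pair, as in 67 of 100 of its kind, the lower zero-point step is that of the reaction with a hydrogen among the atoms whose bonds form or break; here every pair of the kind is counted, whichever step leads, and only the two zero-point steps are compared. The modes above 2,500 cm-1 are the stretches of the bonds to hydrogen; in the second reaction the hydrogen whose bond breaks has no such stretch at the saddle point, and that stretch's zero-point energy comes off the barrier; all other modes together take back 3.8 kcal/mol of the 5.0 kcal/mol that the modes above 2,500 cm-1 put between the two zero-point steps.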